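`C[C@:8]1(c2ccc(C#N)cc2)[CH:2]=[CH:6][CH2:3][S:1]1(=O)=O`

The question is how high the barrier of the step below stands, and which energy that number names.

C8 is a quaternary carbon: it carries a methyl group and an aryl ring with a cyano group in the para position, and it is bonded to S1 and C2. C3 is a methylene carbon bonded to S1 and C6. S1 bears two oxygen atoms. C2 and C6 are joined by a double bond, and these five atoms make up a five-membered ring. The step as drawn is `C[C@:8]1(c2ccc(C#N)cc2)[CH:2]=[CH:6][CH2:3][S:1]1(=O)=O>>C/[C:8](c1ccc(C#N)cc1)=[CH:2]\[CH:6]=[CH2:3].O=[S:1]=O`.

The step drawn here, read from left to right, is a cheletropic loss of sulfur dioxide from a 3-sulfolene to a diene.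

C8-S1 and C3-S1 break, and S1 leaves with its two oxygen atoms as sulfur dioxide. In the diene, C8-C2 rises to a double bond, C6-C3 rises to a double bond and C2-C6 drops to a single bond.

The forecaster pictured a p orbital developing at C8 in conjugation with the aryl ring. It reasoned that this conjugation would lower the barrier relative to the unsubstituted ring. The forecaster reasoned that the loss of two carbon-sulfur bonds would be compensated by a new carbon-carbon pi bond and by stronger sulfur-oxygen bonding in free sulfur dioxide. The forecaster judged the barrier from these features and expected an exothermic reaction.

A convention comes first: barriers are counted from the reactant at its lowest located minimum; unless something else is named they are given in electronic energy, in the gas phase, at ωB97M-V/def2-TZVP//B3LYP-D3(BJ)/def2-SVP. The calculation finds a 32.6 kcal/mol barrier in electronic energy above the reactant at its lowest located minimum at ωB97M-V/def2-TZVP//B3LYP-D3(BJ)/def2-SVP in the gas phase. The blind forecast of 32.0 kcal/mol for the barrier in electronic energy above the reactant at its lowest located minimum at ωB97M-V/def2-TZVP//B3LYP-D3(BJ)/def2-SVP in the gas phase was 0.6 kcal/mol too low, which counts as a hit.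

The same saddle point can be quoted in other kinds of energy. Zero-point energy comes in first, with a 30.7 kcal/mol barrier in electronic energy with zero-point energy above the reactant at its lowest located minimum at ωB97M-V/def2-TZVP//B3LYP-D3(BJ)/def2-SVP in the gas phase. Enthalpy comes next, with a 31.1 kcal/mol barrier in enthalpy above the reactant at its lowest located minimum at ωB97M-V/def2-TZVP//B3LYP-D3(BJ)/def2-SVP in the gas phase. Free energy then stands as a 29.9 kcal/mol barrier in free energy (harmonic, 1 atm) above the reactant at its lowest located minimum at ωB97M-V/def2-TZVP//B3LYP-D3(BJ)/def2-SVP in the gas phase. Grimme's treatment of the low modes gives a 30.0 kcal/mol barrier in free energy (low modes after Grimme, 1 atm) above the reactant at its lowest located minimum at ωB97M-V/def2-TZVP//B3LYP-D3(BJ)/def2-SVP in the gas phase. The standard state of a free energy for a dissolved species is the reference concentration at which every species is taken to stand, fixed by convention. That standard state brings a 29.9 kcal/mol barrier in free energy (harmonic, 1 M) above the reactant at its lowest located minimum at ωB97M-V/def2-TZVP//B3LYP-D3(BJ)/def2-SVP in the gas phase and a 30.0 kcal/mol barrier in free energy (low modes after Grimme, 1 M) above the reactant at its lowest located minimum at ωB97M-V/def2-TZVP//B3LYP-D3(BJ)/def2-SVP in the gas phase.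

Next comes the level of theory: the barrier in electronic energy above the reactant at its lowest located minimum in the gas phase, always with the saddle point and the minima on both sides as optimised at B3LYP-D3(BJ)/def2-SVP, comes to 18.0 kcal/mol at B3LYP-D3(BJ)/def2-SVP, 29.8 kcal/mol at PBE0-D3(BJ)/def2-TZVP, 27.9 kcal/mol at ωB97X-D/6-311+G(d,p), 31.7 kcal/mol at ωB97X-D/def2-TZVP and 32.6 kcal/mol at ωB97M-V/def2-TZVP. Three of these levels can also be set against the level of the geometries. In electronic energy in the gas phase, the change from B3LYP-D3(BJ)/def2-SVP to PBE0-D3(BJ)/def2-TZVP//B3LYP-D3(BJ)/def2-SVP raises the barrier, counted from the reactant at its lowest located minimum, by 11.8 kcal/mol. In electronic energy in the gas phase, the change from B3LYP-D3(BJ)/def2-SVP to ωB97X-D/6-311+G(d,p)//B3LYP-D3(BJ)/def2-SVP raises the barrier, counted from the reactant at its lowest located minimum, by 9.9 kcal/mol, and in electronic energy in the gas phase, the change from B3LYP-D3(BJ)/def2-SVP to ωB97X-D/def2-TZVP//B3LYP-D3(BJ)/def2-SVP raises the barrier, counted from the reactant at its lowest located minimum, by 13.7 kcal/mol.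

Continuum solvent comes last. Going from the gas phase to a conductor-like polarizable continuum model of acetonitrile at B3LYP-D3(BJ)/def2-SVP, in electronic energy, raises the barrier, counted from the reactant at its lowest located minimum, by 1.2 kcal/mol, and going from the gas phase to the SMD (solvation model based on density) continuum model of acetonitrile at B3LYP-D3(BJ)/def2-SVP, in electronic energy, raises the barrier, counted from the reactant at its lowest located minimum, by 1.1 kcal/mol. Going from the gas phase to a conductor-like polarizable continuum model of toluene at B3LYP-D3(BJ)/def2-SVP, in electronic energy, moves the barrier, counted from the reactant at its lowest located minimum, by 0.7 kcal/mol, which counts as about the same, and going from the gas phase to the SMD (solvation model based on density) continuum model of toluene at B3LYP-D3(BJ)/def2-SVP, in electronic energy, moves the barrier, counted from the reactant at its lowest located minimum, by 0.4 kcal/mol, which counts as about the same.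

There remains where the step leads. The path ends in a reaction energy in electronic energy between the minima at the two ends of the path at B3LYP-D3(BJ)/def2-SVP in the gas phase that comes to -1.7 kcal/mol. The two minima show a reaction energy in electronic energy between the minima at the two ends of the path at ωB97M-V/def2-TZVP//B3LYP-D3(BJ)/def2-SVP in the gas phase that comes to 11.1 kcal/mol. The separated products show a reaction energy in electronic energy between the separate, relaxed molecules of the two sides at ωB97M-V/def2-TZVP//B3LYP-D3(BJ)/def2-SVP in the gas phase that comes to 13.7 kcal/mol. The blind forecast of -6.0 kcal/mol for the reaction energy in electronic energy between the separate, relaxed molecules of the two sides at ωB97M-V/def2-TZVP//B3LYP-D3(BJ)/def2-SVP in the gas phase was 19.7 kcal/mol too low.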